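`COc1cccc([CH2:6][CH2:8][S@+:7](C)[CH2-:5])c1`

H6-C5, H6-C6 and C8-S7 are the bonds at stake in `COc1cccc([CH2:6][CH2:8][S@+:7](C)[CH2-:5])c1>>C[S:7][CH3:5].COc1cccc([CH:6]=[CH2:8])c1`.

As drawn, from left to right, this step is an alpha',beta elimination of a free sulfonium ylide over five centres, the ylide carbon taking the beta hydrogen, giving an alkene and a sulfide.

What is the reactant? `[CH2-:5][S@@+:7](C)[CH2:8][CH2:6]c1cccc(OC)c1` is one molecule, a sulfonium ylide. S7 carries a formal positive charge, and C5, a methylene end bound to S7, carries a formal negative charge. S7 has three carbon partners: C5, C8 and a methyl group. C8 is a methylene carbon bonded to C6, and C6 is a methylene carbon that bears H6 and a benzene ring. On that ring a methoxy group stands meta to the chain.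

What stands on the product side? There are two neutral molecules. `C[S:7][CH3:5]` is dimethyl sulfide: S7 is bonded there to two methyl groups, one of them C5, which has the former H6 as its third hydrogen. `[CH2:8]=[CH:6]c1cccc(OC)c1` is a styrene, its methoxy group meta to the vinyl group made up of C6 and C8.

Which bonds differ between the two sides? H6-C5 is the new bond, while H6-C6 and C8-S7 are lost. C6-C8 rises to a double bond. C6 ends with one hydrogen beside the ring, and C8 with two.

The two levels differ in how the energy is computed, not in the structures: the geometries are those of B3LYP-D3(BJ)/def2-SVP; the energies are electronic, in the gas phase; reaction energies are differences between the separate, relaxed molecules of the two sides. This step's reaction energy reads -42.3 kcal/mol at B3LYP/def2-SVP and -33.4 kcal/mol at B3LYP-D3(BJ)/def2-SVP: a shift of +8.9 kcal/mol. Among the 50 steps counted for this class, the shift has its median at +7.3 kcal/mol; +5.0 kcal/mol to +9.6 kcal/mol holds eight of ten; this step, one of those counted, lies inside that span. As to a further step of the class, the reaction energy at B3LYP-D3(BJ)/def2-SVP is estimated as the one at B3LYP/def2-SVP plus 7.3 kcal/mol, usually to within 2.3 kcal/mol, that span's farthest reach from its median; the margin is on the shift between the two levels alone, not on how accurate either level is. Applied to this step, the rule turns -42.3 kcal/mol into -35.0 kcal/mol (plus 7.3 kcal/mol); the value computed at B3LYP-D3(BJ)/def2-SVP is -33.4 kcal/mol; the difference, 1.6 kcal/mol, is inside the margin.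

How often such an estimate holds was counted on some computed cases of the class; for further cases it may hold less often.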